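`C[C:1](C)=[CH:3][C:4](=[O:2])[NH:8]C`

Bonds to track: N8-C1 forms and N8-C4 breaks. Those are the only two bonds that get made or cut as drawn, so the methylamino group leaves the carbonyl carbon and ends up on the carbon that carries the two methyl groups.

The reactant is `C[C:1](C)=[CH:3][C:4](=[O:2])[NH:8]C`. N8 sits on C4, C4 carries O2 and is joined to C3, and C3 is double-bonded to C1. The product is `C[C:1](C)([CH:3]=[C:4]=[O:2])[NH:8]C`. Here N8 sits on C1. C1-C3 drops to a single bond. C4-C3 rises to a double bond. C4 is now bonded only to C3 and O2, with a double bond drawn to each.

At the saddle point, four of the five labelled atoms form a ring, namely N8, C1, C3 and C4. O2 hangs outside that ring on C4, and its bond to C4 also changes according to the computed bond orders, though it is drawn double on both sides.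

Reminder on how the numbers hang together. The saddle point and the minima on both sides were optimised at B3LYP-D3(BJ)/def2-SVP in the gas phase. The two other levels are single points on those same structures, nothing re-optimised.

Questions for myself. How high is the barrier for moving N8 across? What does each of the other levels say for the same saddle point? What is the reaction energy at each level? By how much does each level differ from the geometry's own?

Convention before any number: energies are given in electronic energy at B3LYP-D3(BJ)/def2-SVP in the gas phase, unless something else is named, and a barrier is counted from the minimum at the reactant end of the path.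

Barriers: on the geometries optimised at B3LYP-D3(BJ)/def2-SVP, the saddle point's and those of the minima on both sides, the barrier in electronic energy above the minimum at the reactant end of the path in the gas phase comes to 56.1 kcal/mol at B3LYP-D3(BJ)/def2-SVP, 57.6 kcal/mol at B3LYP/def2-SVP and 58.3 kcal/mol at M06-2X/def2-TZVP.

Now the reaction energies, same order of levels. The geometry's own level yields a 26.6 kcal/mol reaction energy in electronic energy between the minima at the two ends of the path at B3LYP-D3(BJ)/def2-SVP in the gas phase. Next comes a 28.3 kcal/mol reaction energy in electronic energy between the minima at the two ends of the path at B3LYP/def2-SVP//B3LYP-D3(BJ)/def2-SVP in the gas phase. The third entry is a 23.1 kcal/mol reaction energy in electronic energy between the minima at the two ends of the path at M06-2X/def2-TZVP//B3LYP-D3(BJ)/def2-SVP in the gas phase.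

Finally the shifts of the barrier against the geometry's own level. In electronic energy in the gas phase, the change from B3LYP-D3(BJ)/def2-SVP to B3LYP/def2-SVP//B3LYP-D3(BJ)/def2-SVP raises the barrier, counted from the minimum at the reactant end of the path, by 1.5 kcal/mol. In electronic energy in the gas phase, the change from B3LYP-D3(BJ)/def2-SVP to M06-2X/def2-TZVP//B3LYP-D3(BJ)/def2-SVP raises the barrier, counted from the minimum at the reactant end of the path, by 2.2 kcal/mol.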